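The forecaster could see the structures of the reacting partners, the bonds that change and what was asked. It could see no number from the calculation. The drawing in front of it was this: `CC(C)Cn1c(-c2c(F)cccc2F)[c:9]([Cl:8])nc(-c2nccn2C)c1=O.c1cn[n-:7]c1>>CC(C)Cn1c(-c2c(F)cccc2F)[c:9](-[n:7]2cccn2)nc(-c2nccn2C)c1=O.[Cl-:8]`.

What does that drawing hold? The substrate is a six-membered ring with two nitrogens and a carbonyl group, and C9 in that ring bears the chlorine. The pyrazolide is a five-membered ring with two neighbouring nitrogens, and N7 is drawn with the negative charge. On the right-hand side C9-N7 forms, C9-Cl8 breaks and chloride appears as an anion. The drawing shows an attack by an anionic nucleophile at an aromatic carbon that bears a halogen.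

How hard should the attack be? The forecaster reasoned that the ring nitrogen beside C9 could take up negative charge. It mistakenly expected added electron density to flow onto the carbonyl oxygen across the ring, though attack at C9 gives the charge no ordinary resonance path to that oxygen. The forecaster judged the pyrazolide a modest nucleophile with its charge spread over two nitrogens and a ring. It expected the difluorophenyl neighbour to hinder the approach to C9. The forecaster thought chloride a good leaving group. From these premises it reasoned that the activated ring and the spread of charge at the saddle point would keep the barrier in check.

How long should the two bonds be at the transition state? The forecaster pictured one transition state with bond making advanced and bond breaking begun. It expected C9-N7 to stand clearly longer there than in the product. It expected C9-Cl8 to be stretched clearly beyond its length in the reactant.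

How high does the barrier lie? The energies and geometries were computed with a neural network potential, OrbMol v2. The scale is gas-phase electronic energy, from the partners' complex, except where stated. The step as a whole carries a -27.4 kcal/mol reaction energy between the minima at either end, the products lying together as one complex. For the climb, the calculation arrives at a 25.9 kcal/mol barrier. The blind forecast of 13.0 kcal/mol for the barrier was 12.9 kcal/mol too low. The path was followed from one initial conformer.

Next, the bonds. The charges and the Wiberg bond orders are those of GFN2-xTB. How far have they changed at the saddle point? The optimised structure there carries a C9-N7 bond order of 0.54 at the saddle point and a C9-Cl8 bond order of 0.89.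

What of the new bond? The product has C9-N7 at 1.41 Å at the product end of the path. The saddle point has a C9-N7 separation of 1.78 Å at the transition state. The guess of 1.88 Å for C9-N7 came out 0.10 Å too long.

And the bond that breaks? The reactant has C9-Cl8 measuring 1.74 Å at the reactant end of the path. The saddle point has a C9-Cl8 length of 1.80 Å at the saddle point. The guess of 2.08 Å for C9-Cl8 ended up 0.28 Å too long. The potential approximates ωB97M-V in def2-TZVPD. A fit to DFT on steps of this kind lowered the energy of the saddle point by three tenths of a kcal/mol.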